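The groups on the reacting atoms can be read straight from the drawing: `[CH2:7]=[NH+:5][CH2-:4].CC(C)(C)O[C:8](C)=[CH2:2]>>CC(C)(C)O[C@@:8]1(C)[CH2:4][NH:5][CH2:7][CH2:2]1`. On the alkene, C8 carries a methyl group and, through oxygen, a tert-butoxy group, and it bears no hydrogen. C2, the other alkene carbon, is a methylene end with two hydrogens. In the other reactant, C7 and C4 are both methylene carbons bonded to N5. N5 carries one hydrogen and the formal positive charge, and C4 carries the formal negative charge.

Which bonds have to change? The new bonds C7-C2 and C4-C8 form. C7-N5 drops to a single bond, and C2-C8 drops to a single bond. A ring of five atoms closes in the product: C2 stands between C8 and C7, C4 between C8 and N5. C8 then has four neighbours, namely the oxygen, the methyl carbon, C4 and C2, and it is a stereocentre as drawn.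

As drawn, from left to right, this step is a 1,3-dipolar cycloaddition of an azomethine ylide to an alkene.

Where do the geometries come from? The saddle point and the minima on both sides were optimised at B3LYP-D3(BJ)/def2-SVP, and every other level is a single point on those geometries. At the saddle point the reacting atoms form a ring of five atoms, and the shape is exo. Endo and exo go by the alkene's methyl group here, and not by its ether group.

Three questions remain open: how high the barrier stands at the level of the optimisation, what the other levels give on those geometries, and how far their barriers lie from the first.

Start with the barrier. Here the level is B3LYP-D3(BJ)/def2-SVP in the gas phase, energies are told in electronic energy and a barrier is measured from the separated molecules, save where something else is named. The calculation gives the step a 3.5 kcal/mol barrier at B3LYP-D3(BJ)/def2-SVP in the gas phase, in electronic energy, above the separated molecules.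

What do the other levels give on these structures, taken one functional after another? The first single point yields a 10.0 kcal/mol barrier at B3LYP/6-31G(d)//B3LYP-D3(BJ)/def2-SVP in the gas phase, in electronic energy, above the separated molecules. The second yields a 5.7 kcal/mol barrier at M06-2X/def2-TZVP//B3LYP-D3(BJ)/def2-SVP in the gas phase, in electronic energy, above the separated molecules. The third yields a 2.8 kcal/mol barrier at PBE0-D3(BJ)/def2-SVP//B3LYP-D3(BJ)/def2-SVP in the gas phase, in electronic energy, above the separated molecules.

What about the whole step, from the separate reactants to the ring? The computed value is a -59.2 kcal/mol reaction energy at B3LYP-D3(BJ)/def2-SVP in the gas phase, in electronic energy, between the separate, relaxed molecules of the two sides. The first single point yields a -56.8 kcal/mol reaction energy at B3LYP/6-31G(d)//B3LYP-D3(BJ)/def2-SVP in the gas phase, in electronic energy, between the separate, relaxed molecules of the two sides. The second yields a -63.1 kcal/mol reaction energy at M06-2X/def2-TZVP//B3LYP-D3(BJ)/def2-SVP in the gas phase, in electronic energy, between the separate, relaxed molecules of the two sides. The third yields a -68.4 kcal/mol reaction energy at PBE0-D3(BJ)/def2-SVP//B3LYP-D3(BJ)/def2-SVP in the gas phase, in electronic energy, between the separate, relaxed molecules of the two sides.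

How far does each single-point barrier stand from the value at the geometry's own level? With B3LYP-D3(BJ)/def2-SVP as the reference, B3LYP/6-31G(d)//B3LYP-D3(BJ)/def2-SVP gives a barrier, counted from the separated molecules, that is 6.5 kcal/mol higher, in electronic energy in the gas phase. Turning to the second single point, with B3LYP-D3(BJ)/def2-SVP as the reference, M06-2X/def2-TZVP//B3LYP-D3(BJ)/def2-SVP gives a barrier, counted from the separated molecules, that is 2.2 kcal/mol higher, in electronic energy in the gas phase. For the third, with B3LYP-D3(BJ)/def2-SVP as the reference, PBE0-D3(BJ)/def2-SVP//B3LYP-D3(BJ)/def2-SVP moves the barrier, counted from the separated molecules, by no more than 0.7 kcal/mol, in electronic energy in the gas phase: the two values count as about the same.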